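`COc1cccc(/[N:8]=[C:4](\C)[O:6][C:9](C)=O)c1`

N8-C9 and O6-C9 are the bonds to make and break in `COc1cccc(/[N:8]=[C:4](\C)[O:6][C:9](C)=O)c1>>COc1cccc([N:8]([C:4](C)=[O:6])[C:9](C)=O)c1`. As drawn, from left to right, this step is a Mumm rearrangement.

On the left stands an open-chain isoimide. Its benzene ring carries a methoxy group on one carbon and N8 on a ring carbon meta to it. N8 has two neighbours, that ring carbon and C4, and its link to C4 is drawn double. C4 also carries a methyl group and O6. O6 bridges C4 and C9. C9 is the carbon of an acetyl group: it holds a methyl group and its own carbonyl oxygen, which bears no label.

On the right stands an imide, with three neighbours on N8: the ring carbon, C4 and C9. Each of the two carbons C4 and C9 is the carbon of an acetyl group on that nitrogen.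

The new bond on the product side is N8-C9, and the bond that is gone is O6-C9. C9 passes from O6 to N8, taking its methyl group and carbonyl oxygen with it. The drawing changes at C4 as well: C4-O6 rises to a double bond, and C4-N8 drops to a single bond. O6 is now a carbonyl oxygen with C4 as its one neighbour.

Each side is a single neutral molecule with no formal charge on any atom, and no atom is gained or lost between the two, which are isomers.

All energies are electronic energies in the gas phase; the geometries come from B3LYP-D3(BJ)/def2-SVP and stay the same at both levels; by reaction energy is meant the difference between the reactant and the product, each at its lowest located minimum. For this step the calculation gives a reaction energy of -11.7 kcal/mol at B3LYP/def2-SVP and of -14.4 kcal/mol at B3LYP-D3(BJ)/def2-SVP, a shift of -2.7 kcal/mol. In this class, with 147 steps counted, the same change of level shifts the reaction energy by -2.5 kcal/mol in the median, by -3.3 kcal/mol to -1.1 kcal/mol in eight of ten; this step is among those counted and lies inside that span. With a further step of this class in hand, take 2.5 kcal/mol off the value at B3LYP/def2-SVP, and the result estimates that step's reaction energy at B3LYP-D3(BJ)/def2-SVP; 1.4 kcal/mol is the margin, as far as that span reaches from the median; the margin is on the shift between the two levels alone, not on how accurate either level is. For this step the rule yields -11.7 kcal/mol less 2.5 kcal/mol, that is -14.2 kcal/mol; the value computed at B3LYP-D3(BJ)/def2-SVP is -14.4 kcal/mol, 0.2 kcal/mol away, inside the margin.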